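The bonds to be made and broken are named by the labels in `C=C(C)/[CH:8]=[CH:9]/[CH:6]=[CH:1]\[CH:7]=[CH2:3]>>C=C(C)[C@H:8]1[CH2:3][CH:7]=[CH:1][CH:6]=[CH:9]1`. As drawn, from left to right, this step is a 6 pi electrocyclic ring closure. One new sigma bond is made, C3-C8, and no bond breaks outright. The reactant is a neutral open-chain hydrocarbon whose six labelled carbons run C8, C9, C6, C1, C7, C3. Along this chain C9-C8, C1-C6 and C3-C7 are drawn as double bonds, and C6-C9 and C7-C1 are drawn as the single bonds between them. C3 is a methylene end carrying two hydrogens. C8, at the opposite end of the chain, carries one hydrogen and an isopropenyl group, whose own carbon-carbon double bond lies outside the labelled chain and is drawn on both sides of the reaction. C9, C6, C1 and C7 carry one hydrogen each. The chain is drawn with C9 and C7 cis across C1-C6, and with C6 and the isopropenyl group trans across C9-C8. The two chain ends, C3 and C8, are joined, and C3-C8 closes. C3-C7 drops to a single bond. C1-C6 drops to a single bond. C9-C8 drops to a single bond. C7-C1 rises to a double bond. C6-C9 rises to a double bond. The product is an isomer of the reactant, a cyclohexadiene with a six-membered carbon ring. In it C3 is a ring methylene, and C8 is a stereocentre, drawn with one configuration, that bears its hydrogen and the isopropenyl group. In this class one molecule passes through the saddle point; level, geometries and harmonic frequencies: B3LYP-D3(BJ)/def2-SVP; an ideal gas, 298.15 K, 1 atm; barriers count from the reactant at its lowest located minimum. The Gibbs free energy of activation is the electronic barrier plus the changes in zero-point energy and thermal enthalpy, plus the entropy term, which is minus the temperature times the change in entropy. 30.6 kcal/mol in electronic energy, 30.9 kcal/mol in free energy: a correction of +0.3 kcal/mol. One molecule keeps its translation and nearly all its rotation: the entropy term alone comes to +1.4 kcal/mol. Over 173 counted reactions of the class: a median of +0.8 kcal/mol, 0.0 kcal/mol to +1.3 kcal/mol for four in five; here it lies inside that range. What to try on a further reaction of the class: add 0.8 kcal/mol, allow a margin of 0.8 kcal/mol; at least four cases in five stayed inside that. For this reaction the sum is 31.4 kcal/mol, the computed barrier 30.9 kcal/mol: a gap of 0.5 kcal/mol, inside the margin.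

How often such an estimate holds was counted on some computed cases of the class; for further cases it may hold less often.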